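What the forecaster could see in this case was limited to the structures, the bonds that change, the level and the medium; of the calculation's numbers it saw none. Partner A is `[NH:4]=[O:9]`, which bears N4 and O9, and partner B is `CC(O)CC[OH:2]`, which bears O2 and H2. As drawn, the chain of partner B carries two hydroxyl groups, one on a secondary carbon and one at the primary end, and the primary one, O2 with H2, is the one that reacts. In partner A, N4 is doubly bonded to O9 and carries one hydrogen. N4-O2 forms, O9-H2 forms, O2-H2 breaks and N4-O9 drops to a single bond, so the reacting atoms N4, O9, H2 and O2 make up a ring of four atoms at the transition state. The drawings leave open how high the barrier stands, how long the changing bonds are at the saddle point, and where along the path that point lies.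

The forecaster reasoned that the step would be a concerted four-centre addition of the hydroxyl group across the nitrogen-oxygen double bond. The forecaster pictured O2 adding to N4 while H2 migrated to O9 along a bent path. The forecaster judged uncatalysed additions of this kind to be uniformly expensive. The substituents should do little to help. The forecaster argued that the remote secondary hydroxyl group would be too far along the chain to take part. It also reasoned that N4, bearing only hydrogen, would offer no strong polarization to ease the step. The forecaster inferred a single value for the barrier from these considerations. The forecaster reasoned that attack on N4 would lead the process. The forming N4-O2 bond should then be advanced but still long. O2-H2 should be stretched, with H2 roughly midway between the two oxygens. The forecaster concluded that this balance would place the transition state centrally between reactants and product.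

For the energies that follow, the level is ωB97M-V/def2-TZVP//B3LYP-D3(BJ)/def2-SVP in the gas phase and the energies are given in electronic energy, unless something else is named; a barrier is counted from the separated molecules. On the height of the saddle point, keeping the structures of the saddle point and of the minima on both sides as B3LYP-D3(BJ)/def2-SVP gave them, the barrier in electronic energy above the separated molecules in the gas phase is 39.8 kcal/mol at B3LYP-D3(BJ)/def2-SVP, 47.2 kcal/mol at M06-2X/def2-TZVP and 46.0 kcal/mol at ωB97M-V/def2-TZVP. The blind forecast of 34.0 kcal/mol for the barrier in electronic energy above the separated molecules at ωB97M-V/def2-TZVP//B3LYP-D3(BJ)/def2-SVP in the gas phase came out 12.0 kcal/mol too low. Reaching that saddle point requires each partner to deform, and the electronic distortion energy of partner A at B3LYP-D3(BJ)/def2-SVP in the gas phase, 11.3 kcal/mol, is smaller than that of partner B, 38.7 kcal/mol. Beside these distortion costs stands an electronic interaction energy of -10.1 kcal/mol between the two distorted partners at the transition state at B3LYP-D3(BJ)/def2-SVP in the gas phase.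

The geometry comes next. The product end of the path has N4-O2 measuring 1.42 Å at the product end of the path, and the saddle point has N4-O2 measuring 1.80 Å at the transition state. The forecast of 1.80 Å for N4-O2 came out exactly right, which counts as a hit. The breaking bond starts from O2-H2 measuring 0.97 Å at the reactant end of the path and stands at O2-H2 measuring 1.24 Å at the transition state. The forecast of 1.22 Å for O2-H2 came out 0.02 Å too short, which counts as a hit. On the receiving oxygen, the path ends with O9-H2 measuring 0.97 Å at the product end of the path. At the saddle point, O9-H2 at the transition state, 1.23 Å, and O2-H2, 1.24 Å, are about the same.

For the electronic side of the step, the bond orders are of Wiberg's kind, in the IAO basis and the charges are IAO charges, at B3LYP-D3(BJ)/def2-SVP. Across the frontier orbitals of the two partners, the gap from the HOMO of partner A to the LUMO of partner B at B3LYP-D3(BJ)/def2-SVP, 7.4 eV, is larger than the gap from the HOMO of partner B to the LUMO of partner A at B3LYP-D3(BJ)/def2-SVP, 4.2 eV. Partner B has given up 0.21 e of charge at the transition state, and partner A has taken up 0.21 e of charge at the transition state. Atom by atom, the reactant end has O9 with a charge of -0.21 e at the reactant end of the path, and the saddle point has O9 with a charge of -0.45 e at the transition state. The reacting hydroxyl oxygen goes from O2 with a charge of -0.53 e at the reactant end of the path to O2 with a charge of -0.39 e at the transition state.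

The saddle point carries an N4-O2 bond order of 0.63, an O9-H2 bond order of 0.42 and an O2-H2 bond order of 0.43. The fourth edge of the ring shows an N4-O9 bond order of 1.28. As for the course of the path, along the path the bonds change in one stage. N4-O2 has made 63% of its change in bond order at the transition state, and O2-H2 and O9-H2 are about equally far along at the transition state. On average the three forming and breaking bonds stand at 54% of their change in bond order at the transition state. The blind forecast that the transition state would be central holds: this is a central transition state.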